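Let us start with what stands on the board. The reactant is `[H]/N=C\N(C)[C:4](=C)[N+:1]#[C-:9]`. C4 is a vinylic carbon: it carries a terminal methylene group by a double bond, a nitrogen that bears a methyl group and the formamidine-type carbon, and the isocyano group, attached through N1. N1 is drawn with a positive formal charge and the terminal carbon C9 with a negative one. The product is `[H]/N=C\N(C)[C:4](=C)[C:9]#[N:1]`, where the same two atoms hang on C4 the other way round, through C9, and the formal charges are gone.

So two bonds change in this one step. C4-N1 breaks and C4-C9 forms. The N1-C9 triple bond is drawn the same on both sides, and the rest of the skeleton is untouched. At the saddle point the reacting atoms C4, N1 and C9 form a ring of three atoms.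

Now we ask what this swing costs. How high is the climb, and how does the number move when we keep the geometries and change the level? A word on conventions comes in here: unless something else is named, an energy here is an electronic energy at B3LYP-D3(BJ)/def2-SVP in the gas phase, and a barrier is counted from the minimum at the reactant end of the path.

For the geometry's own level, the calculation gives a barrier of 38.8 kcal/mol in electronic energy above the minimum at the reactant end of the path at B3LYP-D3(BJ)/def2-SVP in the gas phase. The energy between the two ends comes out as a -17.7 kcal/mol reaction energy in electronic energy between the minima at the two ends of the path at B3LYP-D3(BJ)/def2-SVP in the gas phase.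

We then take away the dispersion term and keep the basis set. The calculation gives a barrier of 38.5 kcal/mol in electronic energy above the minimum at the reactant end of the path at B3LYP/def2-SVP//B3LYP-D3(BJ)/def2-SVP in the gas phase. As for the shift, going from B3LYP-D3(BJ)/def2-SVP to B3LYP/def2-SVP//B3LYP-D3(BJ)/def2-SVP, in electronic energy in the gas phase, moves the barrier, counted from the minimum at the reactant end of the path, by 0.3 kcal/mol, which counts as about the same. For the reaction energy we find a -18.0 kcal/mol reaction energy in electronic energy between the minima at the two ends of the path at B3LYP/def2-SVP//B3LYP-D3(BJ)/def2-SVP in the gas phase.

What does the remaining level say? Here the calculation gives a barrier of 33.2 kcal/mol in electronic energy above the minimum at the reactant end of the path at ωB97M-V/def2-TZVP//B3LYP-D3(BJ)/def2-SVP in the gas phase, and beside it a -17.9 kcal/mol reaction energy in electronic energy between the minima at the two ends of the path at ωB97M-V/def2-TZVP//B3LYP-D3(BJ)/def2-SVP in the gas phase. Against our starting number, going from B3LYP-D3(BJ)/def2-SVP to ωB97M-V/def2-TZVP//B3LYP-D3(BJ)/def2-SVP, in electronic energy in the gas phase, lowers the barrier, counted from the minimum at the reactant end of the path, by 5.6 kcal/mol.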